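`FC(F)[CH2:3][OH:4].C/[CH:5]=[N:8]/C`

Let us look at what sits on the reacting atoms. C3 bears a difluoromethyl group, the hydroxyl oxygen O4 and two hydrogens, one of them H3, and O4 bears H4. On the other partner, C5 bears a methyl group and a hydrogen and is double-bonded to N8, and N8 bears a methyl group of its own. We write the step down as `FC(F)[CH2:3][OH:4].C/[CH:5]=[N:8]/C>>FC(F)[CH:3]=[O:4].C[CH2:5][NH:8]C`. As drawn, from left to right, this step is an uncatalysed transfer of two hydrogens from an alcohol to an imine. Reading the two sides against each other, we see that H3-C5 and H4-N8 form, while H3-C3 and O4-H4 break. C3-O4 rises to a double bond, and C5-N8 drops to a single bond.

What would one say from these structures alone? The forecaster reasoned that the difluoromethyl group would make H3-C3 a poor donor of a hydride-like hydrogen. It reasoned that the methyl groups would leave C5 only modestly electrophilic. The forecaster concluded that the electron-poor C3 would push the barrier up, and it put a figure on that barrier. The forecaster argued that the acidic H4 would move to the basic N8 early, and that the stiffer H3-C3 would give way later. The forecaster judged that this difficult cleavage and products not strongly downhill would put the transition state central on the path. It expected one stage, since the two transfers should be coupled through the same ring.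

Now we walk the path, with two conventions on the board. For energies, barriers are counted from the complex of the two partners; unless something else is named they are given in electronic energy, in the gas phase, at B3LYP-D3(BJ)/def2-SVP. For bonds, the bond orders are of Wiberg's kind, in the IAO basis.

We begin with the bonds around H3 and H4: 1% into the stretch of the path in which the bonds change, the electronic energy at B3LYP-D3(BJ)/def2-SVP in the gas phase stands at 16.7 kcal/mol above the complex of the two partners; H3-C5 is 1.90 Å long (bond order 0.05), H4-N8 is 1.57 Å long (0.18), H3-C3 is 1.10 Å long (0.88), O4-H4 is 1.00 Å long (0.69).

Where on this stretch is the saddle point? The transition state lies at 46% of the stretch of the path in which the bonds change.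

How high does the path go? The calculation gives a barrier of 38.8 kcal/mol in electronic energy above the complex of the two partners at ωB97M-V/def2-TZVP//B3LYP-D3(BJ)/def2-SVP in the gas phase. Beside that stands a barrier of 33.1 kcal/mol in electronic energy above the complex of the two partners at B3LYP-D3(BJ)/def2-SVP in the gas phase. The blind forecast of 37.0 kcal/mol for the barrier in electronic energy above the complex of the two partners at B3LYP-D3(BJ)/def2-SVP in the gas phase lies 3.9 kcal/mol over the calculated value.

On the place of the saddle point: the blind forecast that the transition state would be central holds: the four forming and breaking bonds have made 55% of their change in bond order at the transition state, on average: by that measure (under 40% early, over 60% late) it is central; where it lies on the way, in per cent of the stretch, is another measure.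

Do the bonds change together or one after the other? The blind forecast that O4-H4 would change before H3-C3 along the path holds: along the path H3-C3 lags behind O4-H4. We can put marks on the stretch for these two bonds: O4-H4 is half changed at 32% of the stretch of the path in which the bonds change, and H3-C3 is half changed at 54% of that stretch.

The blind forecast that the path would run in one stage holds: the path has a single stage.

Next we return to H3-C5 and O4-H4, and we read the other two bonds with them: 74% into the stretch of the path in which the bonds change, the electronic energy at B3LYP-D3(BJ)/def2-SVP in the gas phase stands at 24.0 kcal/mol above the complex of the two partners; H3-C5 is 1.17 Å long (bond order 0.74), H4-N8 is 1.02 Å long (0.83), H3-C3 is 1.65 Å long (0.17), O4-H4 is 1.74 Å long (0.07).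

The point at 74% of that stretch is not the path's end: its energy stands 10.4 kcal/mol above the minimum at the product end of the path. The calculation finds a reaction energy in electronic energy between the minima at the two ends of the path at B3LYP-D3(BJ)/def2-SVP in the gas phase that comes to 13.6 kcal/mol.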